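`C[N:8]=[N+:9]=[N-:6].COB(OC)/[CH:2]=[CH:3]/C>>COB(OC)[C@@H:2]1[N:6]=[N:9][N:8](C)[C@H:3]1C`

`C[N:8]=[N+:9]=[N-:6].C/[CH:3]=[CH:2]/C>>C[N:8]1[N:9]=[N:6][C@@H:2](C)[C@@H:3]1C`

The two reactions shown share their class: either one, taken from left to right as drawn, is a 1,3-dipolar cycloaddition of an azide to an alkene.

The single change between the two structures lies at C2: the dimethoxyboryl member has a dimethoxyboryl group there, bonded through its boron atom, and the methyl member has a methyl group. In both members the left-hand side holds two separate molecules. One is the azide, a chain of three nitrogen atoms, N8, N9 and N6, with a methyl group on N8, a positive formal charge on N9 and a negative formal charge on N6. The other is the alkene, with the double bond C3-C2 and a methyl group on C3. The right-hand side of each member is one molecule with a ring of five atoms, running C2, C3, N8, N9, N6 and back to C2. The bonds N8-C3 and N6-C2 form. No pair of atoms bonded on the left-hand side stands unbonded on the right-hand side. C3-C2 drops to a single bond, and N8-N9 drops to a single bond. The right-hand side has no formal charges. The changed group sits directly on C2, an atom whose bonds change: on the left-hand side at one end of the double bond, on the right-hand side at a ring atom bonded to N6 and C3.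

Either member's reaction energy is a difference between the separate, relaxed molecules of the two sides: right-hand side less left-hand side; neither the kind of energy nor the medium changes: each number is an electronic reaction energy in the gas phase; lower means further towards the negative; at 1.0 kcal/mol or less apart, two reaction energies are too close to call; structures are not part of the comparison: reactants and products are those optimised at B3LYP-D3(BJ)/def2-SVP for both levels.

At B3LYP-D3(BJ)/def2-SVP the dimethoxyboryl member shows a reaction energy of -28.2 kcal/mol, the methyl member one of -29.6 kcal/mol; the two differ by 1.4 kcal/mol, with the methyl member the lower.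

The dimethoxyboryl member has a reaction energy of -21.0 kcal/mol at B3LYP-D3(BJ)/def2-TZVP, the methyl member one of -23.4 kcal/mol: the methyl member is lower in reaction energy by 2.4 kcal/mol.

On paper, the methyl member's reaction forwards and the dimethoxyboryl member's backwards add up to an exchange, whose energy is the methyl member's reaction energy less the dimethoxyboryl member's.

The dimethoxyboryl member's reaction energy shifts by +7.2 kcal/mol between B3LYP-D3(BJ)/def2-SVP and B3LYP-D3(BJ)/def2-TZVP; the methyl member's shifts by +6.2 kcal/mol: the difference goes from -1.4 kcal/mol to -2.4 kcal/mol, a change of 1.0 kcal/mol.

In this class, where 837 pairs of 758 reactions are counted, a reaction energy shifts by 6.8 kcal/mol in the median, a difference by 0.5 kcal/mol (sizes only); eight in ten differences change by 1.0 kcal/mol at most; a lower member can be named at B3LYP-D3(BJ)/def2-SVP in 574 pairs: at B3LYP-D3(BJ)/def2-TZVP the same member is lower in 490, the other in 1, and the call is too close in 83; this pair is one of the pairs counted for the class.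

Given a further pair from this class, the difference at B3LYP-D3(BJ)/def2-SVP serves as the estimate at B3LYP-D3(BJ)/def2-TZVP, to within 1.0 kcal/mol eight times out of ten; the lower member stays the lower in 490 of 574 pairs that can be ranked; for a single reaction energy the median shift is 6.8 kcal/mol: at least twice a difference's 0.5 kcal/mol; the accuracy of either level is not what these counts test.

In this pair the difference changes by 1.0 kcal/mol, within the rule's 1.0 kcal/mol; at B3LYP-D3(BJ)/def2-SVP as at B3LYP-D3(BJ)/def2-TZVP, the lower reaction energy belongs to the methyl member.

How often such an estimate holds was counted on some computed cases of the class; for further cases it may hold less often.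

B3LYP-D3(BJ)/def2-TZVP puts the reaction energies too high: on the same geometries ωB97M-V/def2-TZVP gives -30.8 kcal/mol for the dimethoxyboryl member and -33.2 kcal/mol for the methyl member.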